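`CC[C@H]1[C@H]([N+](=O)[O-])[C@H:9]2[C:3](=O)[O:8][C@@H:6]1[CH:1]=[CH:5]2`

Two bonds have to break, C9-C3 and C6-O8, and no new bond is drawn between atoms that were apart. I start from the drawing: `CC[C@H]1[C@H]([N+](=O)[O-])[C@H:9]2[C:3](=O)[O:8][C@@H:6]1[CH:1]=[CH:5]2>>O=[C:3]=[O:8].CC[C@H]1[C@H]([N+](=O)[O-])[CH:9]=[CH:5][CH:1]=[CH:6]1`. As drawn, from left to right, this step is a retro-Diels-Alder loss of carbon dioxide from the bicyclic adduct of a 2-pyrone and an alkene.

I read the reactant atom by atom. The carbocycle has six ring atoms, all carbon. It carries an ethyl group and, on the neighbouring carbon, a nitro group. C9 stands next to the carbon with the nitro group. C6 stands next to the carbon with the ethyl group. C1 and C5 carry the one carbon-carbon double bond of the ring, with C5 bonded to C9 and C1 bonded to C6. Across the ring runs a bridge of two atoms: C3, the carbonyl carbon, is bonded to C9, and O8 is bonded to C6. Both ends of that bridge have to go.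

C3 and O8 leave as carbon dioxide, so O8-C3 rises to a double bond. In the ring that stays, C9-C5 rises to a double bond, C1-C6 rises to a double bond, and C5-C1 drops to a single bond. The ethyl and nitro groups stay on their carbons.

What is open is the timing of the two breaking bonds, the place of the transition state and its height. I fix my terms now. Unless something else is named, an energy here is an electronic energy at B3LYP-D3(BJ)/def2-SVP in the gas phase, and a barrier is counted from the minimum at the reactant end of the path. Charges are IAO charges and bond orders are Wiberg bond orders in the IAO basis.

Do C6-O8 and C9-C3 change together or one after the other? Along the path C6-O8 changes before C9-C3. I place each bond on the way. C6-O8 reaches half of its change at 38% of the stretch of the path in which the bonds change, and C9-C3 reaches half of its change at 60% of that stretch. Along the path the bonds change in one stage.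

Where does the transition state lie? 52% of the stretch of the path in which the bonds change lies before the transition state. How far have the two breaking bonds come there? At the transition state the two breaking bonds stand, on average, at 55% of their change in bond order; under 40% counts as early and over 60% as late, so it is central; the per cent of the stretch measures something else, the place on the way. Which of C6-O8 and C9-C3 has come further there? At the transition state, C6-O8 is further along than C9-C3.

I turn to the lengths of C9-C3 and C6-O8. At 51% of the stretch of the path in which the bonds change the electronic energy at B3LYP-D3(BJ)/def2-SVP in the gas phase is 31.0 kcal/mol above the minimum at the reactant end of the path, with C9-C3 at 1.79 Å (bond order 0.60), C6-O8 at 2.19 Å (0.28). How high is the barrier? The climb comes out as a 31.0 kcal/mol barrier at B3LYP-D3(BJ)/def2-SVP in the gas phase, in electronic energy, above the minimum at the reactant end of the path. Beside it stands a 38.0 kcal/mol barrier at ωB97M-V/def2-TZVP//B3LYP-D3(BJ)/def2-SVP in the gas phase, in electronic energy, above the minimum at the reactant end of the path.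

I stay with C9-C3 and C6-O8 for one more point. At 96% of the stretch of the path in which the bonds change the electronic energy at B3LYP-D3(BJ)/def2-SVP in the gas phase is 12.8 kcal/mol above the minimum at the reactant end of the path, with C9-C3 at 2.35 Å (bond order 0.09), C6-O8 at 2.49 Å (0.02). The point at 96% of that stretch is not the path's end: its energy stands 21.7 kcal/mol above the minimum at the product end of the path. The whole step has a reaction energy of -8.9 kcal/mol at B3LYP-D3(BJ)/def2-SVP in the gas phase, in electronic energy, between the minima at the two ends of the path.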